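I start with what the forecaster had. It saw the structures, the bonds that change, the level, the medium and what was asked. It saw no number of the calculation.

Here is the reaction as drawn: `C(C[C@@H](CCO)n1cnc2cnc[n:8]c21)CCCC.[CH3:6][Cl:4]>>[n+:8]1([CH3:6])c2n(cnc2cnc1)[C@H](CCO)CCCCCC.[Cl-:4]`. As drawn, the step is a displacement of halide from an alkyl halide by the ring nitrogen of a pyridine-type heteroarene.

I read the drawing. N8 sits in the six-membered ring and C6 carries Cl4. A nitrogen of the five-membered ring carries a branched chain with a hydroxyl group at the end of one arm. N8-C6 forms. C6-Cl4 breaks. The left side holds two neutral molecules. The right side holds a cation and a chloride anion.

Now its reasoning, as I retell it. The forecaster reasoned that N8 would attack C6 from behind and expel chloride. The forecaster argued that nothing around the partners would shield the growing charge separation. It judged that N8 would be a moderately good donor, close to a pyridine-like nitrogen. It expected the second nitrogen of that ring to withdraw electron density. It expected the polarisable bicyclic system and the alkylated nitrogen of the five-membered ring to compensate. The branched alkyl group should cost a small penalty at N8. The forecaster thought the hydroxyl group of the flexible arm might stabilise the developing chloride. It concluded that these two effects would roughly cancel. It expected C6-Cl4 to be stretched beyond its normal length. It expected N8-C6 to be clearly longer than a finished bond.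

I leave the forecast there and turn to the numbers.

The neural network potential OrbMol v2 produced both energies and geometries. The scale is gas-phase electronic energy, from the complex of the two partners, except where stated.

How high is the step? The computed step carries a 42.8 kcal/mol barrier. The blind guess of 28.0 kcal/mol for the barrier came out 14.8 kcal/mol too low. The barrier comes from a single starting conformer.

Next comes the shape of the saddle point. I look at the angle around C6. The optimised structure has an angle N8-C6-Cl4 of 178° at the saddle.

Wiberg bond orders and charges come from GFN2-xTB. I note an N8-C6 bond order of 0.44 at the saddle, beside a C6-Cl4 bond order of 0.47.

Now the breaking bond, C6-Cl4. I write down C6-Cl4 measuring 1.78 Å at the reactant end. Beside it I set C6-Cl4 measuring 2.36 Å at the saddle point. The guess of 2.35 Å for C6-Cl4 was 0.01 Å too short.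

Now the forming bond, N8-C6. I write down N8-C6 measuring 1.47 Å at the product end of the path. Beside it I set N8-C6 measuring 1.88 Å in the transition structure. The guess of 1.98 Å for N8-C6 was 0.10 Å too long. The potential aims to copy ωB97M-V in def2-TZVPD.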